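For the step `COC(=O)Oc1cc[c:5]([N:6]=[N+:7]=[N-:3])[n:2]c1>>COC(=O)Oc1cc[c:5]2[n:6][n:7][n:3][n:2]2c1`, how far along its path does the saddle point lie, how does that go with the reaction energy, and where does this step stand among its like?

The one bond that has to be made is N2-N3, and no bond has to be broken. This new bond joins the ring nitrogen N2 to N3, the free end of the azide group. The step drawn here, read from left to right, is an azide-tetrazole ring closure.

The reactant, `COC(=O)Oc1cc[c:5]([N:6]=[N+:7]=[N-:3])[n:2]c1`, is a pyridine that carries two groups. The azide group stands on C5, the ring carbon next to N2. It is a chain of three nitrogens: N6 is bonded to C5, N7 stands in the middle with a formal positive charge, and N3 stands at the free end with a formal negative charge. As drawn, both links of the chain are double bonds. The second group is a methyl carbonate, bonded through an oxygen to the ring carbon across the ring from C5. That carbon is not one of the reacting atoms. One ring carbon bearing hydrogen lies between it and N2, and two ring carbons bearing hydrogen lie between it and C5.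

The neighbours of the reacting atoms can be read off the drawing. N2 has two, C5 and a ring carbon bearing hydrogen, and it carries no substituent. C5 has three: N2, a ring carbon bearing hydrogen, and N6. N3 has N7 alone.

The product, `COC(=O)Oc1cc[c:5]2[n:6][n:7][n:3][n:2]2c1`, holds the same atoms as the reactant and is drawn with no formal charges. It has a five-membered ring fused to the six-membered ring of the pyridine. The new ring consists of N2, N3, N7, N6 and C5, and it shares N2 and C5 with the six-membered ring. N2 now has three neighbours: C5, N3 and the ring carbon bearing hydrogen. N3 has two, N7 and N2.

Further bonds change their order along the path. C5-N6, drawn single in the reactant, gains double-bond character. N7-N3, drawn double in the reactant, loses computed bond order, though it is still double in the product's Kekulé form, where N6-N7 has dropped to a single bond. The methyl carbonate group is drawn alike on both sides of the arrow.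

At B3LYP-D3(BJ)/def2-SVP in the gas phase: electronic energies, counted from the minimum at the reactant end of the path; a bond's progress is the share made of its change in Wiberg bond order between the path's two ends. 21.4 kcal/mol is the barrier, +2.9 kcal/mol the reaction energy. At the saddle point N2-N3 measures 1.96 Å (bond order 0.46). 38%: so far the forming bond has come at the saddle point; over 382 steps of the class, computed alike, the median is 36%, and the middle eight tenths run from 23% to 39%: this step lies at the upper edge of that span. Of these steps the half with a reaction energy of +0.9 kcal/mol or under has its saddle points at a median of 25%, the other half at 38%: in this class the bonds have come less far at the saddle points of the steps with the lower reaction energies; this step is of the half with the higher reaction energies. Three classes, computed alike and ordered by their median reaction energies, each with that median and, behind it, the median of how far the bonds have come at its saddle points: a 1,3-dipolar cycloaddition of a nitrone to an alkyne, 223 steps: -43.3 kcal/mol, 31%; a transfer of two hydrogens from an amine borane to an imine, 36 steps: -19.1 kcal/mol, 38%; this step's class, 382 steps: +0.9 kcal/mol, 36%. This step's reaction energy is better taken from ωB97M-V/def2-TZVP, which on the same geometries gives -3.3 kcal/mol. In electronic energy the step is therefore downhill, not uphill. At ωB97M-V/def2-TZVP the median reaction energy for this step's class would be about -5 kcal/mol in place of +0.9 kcal/mol, so over half of the steps counted for it are downhill, not uphill.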